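The reactant `[H]/N=[C:8](/C)[O:1][CH:4](C)C(C)C` carries at C8 a methyl group and a doubly bonded nitrogen with its one hydrogen, and at C4 a methyl group, an isopropyl group and H4, with O1 as the link between these two carbons. As drawn, the reaction is `[H]/N=[C:8](/C)[O:1][CH:4](C)C(C)C>>[H]/N=[CH:8]/C.CC(C)[C:4](C)=[O:1]`. A carbon-hydrogen bond forms, a carbon-hydrogen bond breaks, a carbon-oxygen bond breaks and a carbon-oxygen single bond becomes a double bond: this pattern the step shares with the other members of its class, steps that start from one molecule, all from two public data sets, all recomputed at one level. The sorting looks at the changing bonds and at which of them share an atom, at nothing beyond in the molecule; the members hold up to 9 non-hydrogen atoms.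

The reactant is an imidate, and one molecule of it gives two. C8 bears both heteroatoms, O1 and the nitrogen, and C4 bears four different substituents, with the branching carbon of the isopropyl group bonded directly to it. H4 stands on C4, and two bonds separate C4 from C8 by way of O1. The C4-H4 bond breaks and the C8-H4 bond forms, which gives H4 a new carbon partner. The O1-C8 bond breaks, and the C4-O1 bond rises to a double bond. At the saddle point the reacting atoms C8, O1, C4 and H4 form a ring of four atoms. The products are the imine `[H]/N=[CH:8]/C`, whose C8 now bears the former H4 where O1 stood, and the ketone `C[C:4](=[O:1])C(C)C`, whose C4 now bears O1 as its carbonyl oxygen.

Both barriers count from the minimum at the reactant end of the path, at B3LYP-D3(BJ)/def2-SVP in the gas phase, with geometries and harmonic frequencies of that level; in this class one molecule passes through the saddle point. A barrier with zero-point energy is the electronic barrier plus the change in the energy that vibrations retain at absolute zero. This step has an electronic barrier of 77.6 kcal/mol; with zero-point energy it stands at 72.6 kcal/mol: a correction of -5.0 kcal/mol. 63 steps counted for the class: a median correction of -4.3 kcal/mol, four in five between -5.5 kcal/mol and -3.4 kcal/mol; this step's correction lies inside that range. With only the electronic barrier of a further step in hand: take off 4.3 kcal/mol, keep 1.2 kcal/mol as margin; at least four of five counted steps lay inside. Applied here the rule yields 73.3 kcal/mol, the calculation 72.6 kcal/mol; that leaves 0.7 kcal/mol, which is inside the margin.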